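Start with the two furans as drawn, `CO[c:5]1[cH:1][cH:8][cH:3]o1` and `CC[c:5]1[cH:1][cH:8][cH:3]o1`, each paired with the aldehyde `[O:9]=[CH:4]CF`. Call them the methoxy member and the ethyl member. The ring carbons C5 and C3 both sit next to the ring oxygen, with C1 and C8 between them. The aldehyde carbon C4 carries the fluoromethyl group and a hydrogen. The reaction of the methoxy member, with its atoms labelled, is `CO[c:5]1o[cH:3][cH:8][cH:1]1.FC[CH:4]=[O:9]>>CO[C@:5]12O[C@H:3]([CH:8]=[CH:1]1)[O:9][C@@H:4]2CF`. Two bonds form: C5-C4 and C3-O9. In the same step C4-O9 drops to a single bond and C1-C8 rises to a double bond. The only thing that differs between the members is the group on C5, and C5 is an atom that gains a bond. Any effect of that group starts right at the reacting centre.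

The forecaster reasoned that the fluoromethyl group would pull electron density from the carbonyl and make C4 a good electrophile. It reasoned that the barrier would depend mainly on how readily the furan could donate from C5 toward C4. The forecaster judged ethyl to be a weak donor. It expected methoxy to be a strong one that would push density into the ring and help spread the positive charge building along the path. It also thought the two oxygens on C5 in the product would start to help before the transition state. The forecaster concluded that the methoxy furan would reach the transition state more easily, and it guessed a size for that gap.

Unless the sentence names something else, read every energy as electronic energy at ωB97M-V/def2-TZVP on geometries from B3LYP-D3(BJ)/def2-SVP in the gas phase and every barrier as measured from the separated molecules. The blind forecast that the methoxy member would have the lower barrier does not hold: the barrier in electronic energy above the separated molecules at ωB97M-V/def2-TZVP//B3LYP-D3(BJ)/def2-SVP in the gas phase for the methoxy member, 22.0 kcal/mol, is higher than that for the ethyl member, 20.2 kcal/mol. On the size of the gap, the blind forecast of 2.5 kcal/mol for the gap by which the methoxy member would lie below the other, both barriers taken in electronic energy above the separated molecules at ωB97M-V/def2-TZVP//B3LYP-D3(BJ)/def2-SVP in the gas phase, came out 4.3 kcal/mol too large. Between the two furans, the barrier in electronic energy above the separated molecules at ωB97M-V/def2-TZVP//B3LYP-D3(BJ)/def2-SVP in the gas phase of the methoxy member lies 1.8 kcal/mol above that of the ethyl member.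

What do the transition states look like, then? How far has C5-C4 come, on the carbon that carries the changed group, and how far has C3-O9 come? For these questions, by bond order is meant the Wiberg bond order in the IAO basis, at B3LYP-D3(BJ)/def2-SVP. The two members are about the same in the mean share of their change in bond order that the two forming bonds have made, the share of its change in bond order that C5-C4 has made, the share of its change in bond order that C3-O9 has made and the synchronicity, all at the transition state. Along the path, the transition state is central in both members. At the product end, the reaction energy in electronic energy between the separate, relaxed molecules of the two sides at ωB97M-V/def2-TZVP//B3LYP-D3(BJ)/def2-SVP in the gas phase for the ethyl member, -1.9 kcal/mol, and that for the methoxy member, -2.8 kcal/mol, are about the same. Back at the barriers, the barrier in electronic energy above the separated molecules at B3LYP-D3(BJ)/def2-SVP in the gas phase for the ethyl member, 17.6 kcal/mol, is lower than that for the methoxy member, 18.7 kcal/mol.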